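When one step like `c1(ccc(c2[nH]c(nc21)-c1c(Cl)cc(Cl)cc1)O)C(NCCCn1c([c:6](nc1)[Cl:5])Cl)=O.CCC[NH2:8]>>Oc1c2[nH]c(nc2c(C(=O)NCCCn2cn[c:6]([NH2+:8]CCC)c2Cl)cc1)-c1c(Cl)cc(Cl)cc1.[Cl-:5]` is quoted with several barriers, which of those numbers is the barrier?

Begin with the bonds: C6-N8 forms and C6-Cl5 breaks. The substrate carries a five-membered ring with two ring nitrogens and two chlorines on carbon. C6 is one of those two carbons, and Cl5 is its chlorine. N8 is the nitrogen of the propylamine, neutral in the reactant. In the product N8 bears a positive charge, and Cl5 stands alone as chloride. As drawn, the step is an attack by a neutral amine on a chlorine-bearing heteroaryl carbon.

One saddle point lies between these two sides, and three questions open up. How high is it? In which kind of energy is that height given? From which zero is it counted?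

We fix an answer to the last two before any number: barriers start from the isolated molecules, as gas-phase electronic energy, unless said otherwise. The neural network potential OrbMol v2 produced both energies and geometries. Under that convention the saddle point gives a barrier that comes to 35.4 kcal/mol in electronic energy above the separate molecules. The path was traced from a single starting conformer.

Now keep the saddle point and change the kind of energy, from the bare electronic energy to free energy. The treatment of low modes after Grimme places each vibration's entropy between that of a harmonic oscillator and that of a free rotor, the softer the vibration the closer to the rotor, while zero-point energy and enthalpy stay harmonic. In free energy, then, this step shows a barrier that comes to 49.8 kcal/mol in free energy (298 K, 1 atm, low modes treated after Grimme) above the isolated molecules. The barrier measured from the isolated molecules climbs by 14.4 kcal/mol when free energy replaces electronic energy.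

From where is the barrier counted? Two zeros stand open here. The same saddle point also gives a barrier that comes to 39.8 kcal/mol in electronic energy above the complex of the two partners. From the complex of the two partners the electronic barrier is 4.4 kcal/mol higher than from the isolated molecules. In free energy that second zero gives a barrier that comes to 42.0 kcal/mol in free energy above the partners' complex.

This reaction has a reaction energy of -14.3 kcal/mol in electronic energy from start to end of the path, where the products remain together as an ion pair (from the complex, not from the separated molecules). The potential aims to copy ωB97M-V in def2-TZVPD. The energy of the saddle point was lowered by three tenths of a kcal/mol, a shift fitted to DFT on like steps.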